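In `C[NH:9][CH:8](N)[N:2](C)[N:7]=O>>C/[N:2]=[CH:8]/N.C[NH:9][N:7]=O`, N9-N7 has to form, while C8-N9 and N2-N7 have to break, and C8-N2 rises to a double bond. C8 is the carbon at which the three nitrogen substituents meet: it carries one hydrogen, the amino group, N9 and N2. N9 bears a methyl group and one hydrogen. N2 bears a methyl group and is bonded to N7, the nitrogen of the nitroso group. The nitrogen-oxygen double bond of that group is drawn the same on both sides, and no hydrogen changes its atom in this step. The nitroso group has to leave N2 and end on N9, and C8 has to give up N9, so one molecule gives two. In `C/[N:2]=[CH:8]/N`, N2 keeps its methyl group and C8 keeps the amino group; in `C[NH:9][N:7]=O`, N9 keeps its methyl group and its hydrogen. As drawn, N9 is bonded to C8, C8 to N2, and N2 to N7, so a bond between N7 and N9 closes a ring. At the transition state, the reacting atoms N2, C8, N9 and N7 form a ring of four atoms.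

As a convention, the level is B3LYP-D3(BJ)/def2-SVP in the gas phase and the energies are given in electronic energy, unless something else is named; a barrier is counted from the minimum at the reactant end of the path. Bond orders are Wiberg bond orders in the IAO basis and charges are IAO charges. The path runs in one stage. The bonds to look at are N9-N7, C8-N9 and N2-N7, the three that the ring holds alongside C8-N2. 50% into the stretch of the path in which the bonds change, the electronic energy at B3LYP-D3(BJ)/def2-SVP in the gas phase stands at 43.8 kcal/mol above the minimum at the reactant end of the path; N9-N7 is 1.95 Å long (bond order 0.48), C8-N9 is 1.76 Å long (0.64), N2-N7 is 1.96 Å long (0.53). Where does the transition state lie? The transition state comes at 58% of the stretch of the path in which the bonds change. How high is the barrier at this transition state? The calculation gives a barrier of 46.5 kcal/mol in electronic energy above the minimum at the reactant end of the path at B3LYP-D3(BJ)/def2-SVP in the gas phase, and beside it stands a barrier of 55.0 kcal/mol in electronic energy above the minimum at the reactant end of the path at ωB97M-V/def2-TZVP//B3LYP-D3(BJ)/def2-SVP in the gas phase. How far have the bond changes come at the transition state? Judged by how far the bond changes have come, the transition state is central. Toward the close of the stretch, the atoms to look at are again N7 and N9, with C8 and N2 beside them. 99% into the stretch of the path in which the bonds change, the electronic energy at B3LYP-D3(BJ)/def2-SVP in the gas phase stands at 18.3 kcal/mol above the minimum at the reactant end of the path; N9-N7 is 1.42 Å long (bond order 1.14), C8-N9 is 2.61 Å long (0.01), N2-N7 is 2.46 Å long (0.04). The point at 99% of that stretch is not the path's end: its energy stands 18.3 kcal/mol above the minimum at the product end of the path. The path closes with a 0.0 kcal/mol reaction energy in electronic energy between the minima at the two ends of the path at B3LYP-D3(BJ)/def2-SVP in the gas phase.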